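On first seeing the two structures, the forecaster thought of a dipole with three reacting atoms closing onto an alkyne in one cyclic event. Look at them yourself before we follow that thought. Here is the whole change with its labels: `C[CH:8]=[N+:5]=[N-:4].CC(=O)[C:3]#[CH:6]>>CC(=O)[C:3]1=[CH:6][N:4]=[N:5][C@H:8]1C`. To fix the names, partner A is `C[CH:8]=[N+:5]=[N-:4]`, which bears N4, N5 and C8, and partner B is `[CH:6]#[C:3]C(C)=O`, which bears C3 and C6. In the product you find a ring of five atoms. C8-C3 forms and N4-C6 forms. The acetyl group sits on C3, a hydrogen on C6, and the methyl group of the diazo compound on C8.

How did the reasoning go on from there? The forecaster reasoned that the carbon end of the dipole would be its nucleophilic end, and that the methyl group would push its filled orbital up. It thought that the ketone should pull the empty orbital of the alkyne down, so that the two orbitals would meet well. The forecaster expected the enthalpic cost to be small for that reason. It reasoned that bringing two molecules into one tight cyclic arrangement should add an entropic penalty in free energy, and its barrier was guessed from these two parts. On the geometry, the forecaster argued that polarisation should make the carbon-carbon contact the shorter of the two at the saddle point. It thought that the methyl group would not reverse this. The forecaster pictured both contacts as still long and the alkyne as only partly bent, and it concluded that the saddle point would come early on an exergonic path.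

Now to what the calculation has. Start with the geometry, and ask what kind of saddle point this is. The reacting atoms form a ring of five atoms there, and the optimised structure shows a single imaginary frequency of 420i cm-1. How long is the carbon-carbon contact? The optimised saddle point has C8-C3 measuring 2.32 Å at the transition state. The forecast of 2.20 Å for C8-C3 is 0.12 Å shorter than the calculated value and counts as a hit. And the contact from nitrogen to the terminal alkyne carbon? You find N4-C6 measuring 2.21 Å. On that second distance, the forecast of 2.45 Å for N4-C6 is 0.24 Å longer than the calculated value. The guess that the carbon-carbon contact would be the shorter of the two does not hold.

Lengths are one way to look at a bond; bond orders are another. A word on definitions: the charges are IAO charges and the bond orders are of Wiberg's kind, in the IAO basis, at B3LYP-D3(BJ)/def2-SVP. With that settled, the bond order of C8-C3 at the transition state, 0.26, and that of N4-C6, 0.30, are about the same. Counted against the whole change of each bond, C8-C3 stands at 25% of its change in bond order at the transition state, and N4-C6 stands at 26% of its change in bond order. Where does that put the saddle point on the path? The blind forecast that the transition state would be early holds: the saddle point is early.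

You will also want to know which way the electrons go. For the frontier orbitals, the gap from the HOMO of partner A to the LUMO of partner B at B3LYP-D3(BJ)/def2-SVP, 3.9 eV, is smaller than the gap from the HOMO of partner B to the LUMO of partner A at B3LYP-D3(BJ)/def2-SVP, 6.2 eV. In charge, partner A has given up 0.17 e of charge at the transition state.

What remains is the height of the climb. The convention comes before any energy: barriers are counted from the separated molecules; unless something else is named they are given in free energy (low modes after Grimme, 1 M), in the gas phase, at ωB97M-V/def2-TZVP//B3LYP-D3(BJ)/def2-SVP. The end of the path lies at a -45.5 kcal/mol reaction energy in free energy (low modes after Grimme, 1 M) between the separate, relaxed molecules of the two sides at ωB97M-V/def2-TZVP//B3LYP-D3(BJ)/def2-SVP in the gas phase. For the climb itself the computed result is a barrier of 21.3 kcal/mol in free energy (low modes after Grimme, 1 M) above the separated molecules at ωB97M-V/def2-TZVP//B3LYP-D3(BJ)/def2-SVP in the gas phase. Set against that number, the blind forecast of 22.0 kcal/mol for the barrier in free energy (low modes after Grimme, 1 M) above the separated molecules at ωB97M-V/def2-TZVP//B3LYP-D3(BJ)/def2-SVP in the gas phase lies 0.7 kcal/mol over the calculated value and counts as a hit.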